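Let us begin with what the forecaster has in front of it, and what is kept from it. It sees the two drawn reactants and the drawn product, the list of bonds that change, the level of theory, the medium and the questions to be answered. It sees no energy, no distance and no bond order from the calculation. We stand at the board with the same drawing, so we start there too.

The step reads `Cl[C:2](=[CH2:3])[CH:9]=[O:4].C1C[CH:5]=[CH:1]O1>>Cl[C:2]1=[CH:9][O:4][C@@H:5]2CCO[C@@H:1]2[CH2:3]1`. For names, partner A is `[CH2:3]=[C:2](Cl)[CH:9]=[O:4]`, which bears C2, C3, O4 and C9, and partner B is `[CH:5]1=[CH:1]OCC1`, which bears C1 and C5. The chlorine sits on C2, and C9 is the aldehyde carbon that carries O4. Partner B is a five-membered ring with one oxygen in it, and that ring is kept in the product.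

Now we walk round the drawing. Two bonds form: C3-C1 forms from the methylene end of partner A, and O4-C5 forms from the aldehyde oxygen. Inside partner A, C3-C2 drops to a single bond, C2-C9 rises to a double bond and C9-O4 drops to a single bond. In partner B, C1-C5 drops to a single bond. At the transition state the reacting atoms form a ring of six atoms, and the arrangement is exo.

From this much the forecaster reasoned that partner A would take up electron density and that partner B would supply it. It reasoned, mistakenly, that the ring oxygen of partner B would push density onto C1; in this enol ether the oxygen pushes density onto the far carbon, C5. The forecaster thought that the carbonyl oxygen O4 would be a weak nucleophile. It expected C3-C1 to be the shorter of the two new contacts at the saddle point, and it expected O4-C5 to be the longer one. The forecaster concluded that a saddle point with one contact still long and the other only partly made would be early. On the energy, the forecaster reasoned that the two partners would complement each other electronically, and it thought that this should keep the electronic cost down. It expected the free energy counted from the complex to carry an extra charge for the rotations and translations that would be frozen out.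

We turn to the optimised saddle point, which has a single imaginary frequency of 561i cm-1. We look at the carbon-carbon contact and find C3-C1 at 2.04 Å at the transition state. On that distance, the forecast of 2.07 Å for C3-C1 came out 0.03 Å too long, which counts as a hit. The carbon-oxygen contact comes next, with O4-C5 at 2.16 Å. The forecast of 2.55 Å for O4-C5 came out 0.39 Å too long. For scale we note beside them C3-C1 at 1.53 Å at the product end of the path and O4-C5 at 1.43 Å.

How far have the bonds come? A word on the bookkeeping: bond orders are Wiberg bond orders in the IAO basis and charges are IAO charges, at B3LYP-D3(BJ)/def2-SVP. C3-C1 has made 46% of its change in bond order at the transition state, and O4-C5 has made 31% of its change in bond order. Round the rest of partner A the calculation shows a bond order of 1.38 for C3-C2, a bond order of 1.33 for C2-C9 and a bond order of 1.52 for C9-O4. In partner B we read a bond order of 1.38 for C1-C5. On average the two forming bonds stand at 39% of their change in bond order. Where along the path does that place the saddle point? The blind forecast that the transition state would be early holds: the saddle point is early.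

Now we need energies, and we fix the convention once: barriers are counted from the complex of the two partners; unless something else is named they are given in free energy (harmonic, 1 M), in the gas phase, at ωB97M-V/def2-TZVP//B3LYP-D3(BJ)/def2-SVP. The step as a whole has a reaction energy in free energy (harmonic, 1 M) between the minima at the two ends of the path at ωB97M-V/def2-TZVP//B3LYP-D3(BJ)/def2-SVP in the gas phase that comes to -18.8 kcal/mol. We can also take the electronic climb apart into what each partner pays and what the pair gets back: the 17.9 kcal/mol of electronic energy to distort partner A, the 11.3 kcal/mol of electronic energy to distort partner B and the electronic interaction energy of -12.2 kcal/mol between them add up to the barrier of 17.0 kcal/mol in electronic energy above the separated molecules at B3LYP-D3(BJ)/def2-SVP in the gas phase. Then comes the quantity that was asked for, and the computed path has a barrier of 33.1 kcal/mol in free energy (harmonic, 1 M) above the complex of the two partners at ωB97M-V/def2-TZVP//B3LYP-D3(BJ)/def2-SVP in the gas phase. The blind forecast of 23.0 kcal/mol for the barrier in free energy (harmonic, 1 M) above the complex of the two partners at ωB97M-V/def2-TZVP//B3LYP-D3(BJ)/def2-SVP in the gas phase came out 10.1 kcal/mol too low.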